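`[CH:2]#[N+:1][O-:9].COC(=O)[C:8]1=[CH:3]CCCC1=O`

Student: When the nitrile oxide adds to the double bond of this cyclohexenone ester, what happens to the bonds along the way, and where does the top of the hill lie?

Tutor: Start with the ring of atoms in which the bonds change. It has five members: C2, N1 and O9 from the small partner `[CH:2]#[N+:1][O-:9]`, and C3 and C8 from the ring compound `COC(=O)[C:8]1=[CH:3]CCCC1=O`. In the small partner, C2 carries a hydrogen and is drawn with a triple bond to N1, N1 bears a formal positive charge, and O9 bears the formal negative charge. In the ring compound, C8 and C3 are joined by a double bond inside a six-membered ring. C8 carries the methyl ester group and stands next to the ring ketone, while C3 carries a hydrogen and continues into the chain of methylene groups.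

Now look at the product, `COC(=O)[C@@:8]12C(=O)CCC[C@@H:3]1[CH:2]=[N:1][O:9]2`. Two bonds are new. C2-C3 forms, and O9-C8 forms. The bond C3-C8 drops to a single bond, and C2-N1 drops from a triple to a double bond. A new five-membered ring has thus been fused onto the six-membered one, sharing C3 and C8, and C8 has become a carbon with four non-hydrogen neighbours.

That leaves several things open which the drawings cannot tell. Do the two new bonds change together or one after the other? Where on the path does the transition state lie? How high is the barrier?

Before any number, two conventions. For all that concerns the bonds, bond orders are Wiberg bond orders in the IAO basis and charges are IAO charges. For the heights, energies are given in electronic energy at B3LYP-D3(BJ)/def2-SVP in the gas phase, unless something else is named, and a barrier is counted from the complex of the two partners.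

Let us walk from the reactant end. At the first stop, look at the two gaps that have to close, the one between the two carbon atoms and the one between oxygen and the ester-bearing carbon: at 25% of the stretch of the path in which the bonds change the electronic energy at B3LYP-D3(BJ)/def2-SVP in the gas phase is 18.2 kcal/mol above the complex of the two partners, with C2-C3 at 2.13 Å (bond order 0.31), O9-C8 at 2.50 Å (0.13).

Where is the summit relative to this stop? In the calculation, the transition state lies at 28% of the stretch of the path in which the bonds change. The height of the climb comes out as an 18.4 kcal/mol barrier in electronic energy above the complex of the two partners at B3LYP-D3(BJ)/def2-SVP in the gas phase. A single-point energy on the same geometries gives a 21.4 kcal/mol barrier in electronic energy above the complex of the two partners at ωB97M-V/def2-TZVP//B3LYP-D3(BJ)/def2-SVP in the gas phase.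

Beyond the summit, keep your eye on the same two contacts and on the energy relative to the starting complex. Toward the product end, at 74% of the stretch of the path in which the bonds change the electronic energy at B3LYP-D3(BJ)/def2-SVP in the gas phase is 2.5 kcal/mol below the complex of the two partners, with C2-C3 at 1.55 Å (bond order 0.92), O9-C8 at 1.99 Å (0.56).

You can compare the lengths and bond orders of the two stops for yourself. What remains is your question of sequence, and the computed bond orders along the whole stretch settle it: along the path C2-C3 changes before O9-C8.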